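`[CH2:6]=[O+:8][O-:1].O=C[C:2](F)=[CH2:4]`

Two bonds have to be made here: C6-C4 forms and O1-C2 forms. They join `[CH2:6]=[O+:8][O-:1]` to `O=C[C:2](F)=[CH2:4]`. In the same step C6-O8 drops to a single bond, and C4-C2 drops to a single bond as well. The product `O=C[C@@:2]1(F)[O:1][O:8][CH2:6][CH2:4]1` is a five-membered ring holding two neighbouring oxygen atoms, with the fluorine and the aldehyde group both on C2. The calculation locates the saddle point in the exo shape, with the aldehyde carbonyl group s-cis to the reacting C4-C2 double bond.

How high is the barrier of this step? And which number is meant when somebody quotes it? Several numbers can be quoted for one and the same point. A convention comes in here: what follows is electronic energy at ωB97M-V/def2-TZVP on geometries from B3LYP-D3(BJ)/def2-SVP in the gas phase wherever nothing else is named, with each barrier counted from the separated molecules.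

On that convention the ring closure has a -6.2 kcal/mol barrier in electronic energy above the separated molecules at ωB97M-V/def2-TZVP//B3LYP-D3(BJ)/def2-SVP in the gas phase.

What happens to this number as the kind of energy is changed? Zero-point energy is the vibrational energy that a molecule keeps even in its lowest state, and it differs between the starting molecules and the saddle point. With it included, the computed value is a -4.4 kcal/mol barrier in electronic energy with zero-point energy above the separated molecules at ωB97M-V/def2-TZVP//B3LYP-D3(BJ)/def2-SVP in the gas phase. The next kind on the list brings a -5.1 kcal/mol barrier in enthalpy above the separated molecules at ωB97M-V/def2-TZVP//B3LYP-D3(BJ)/def2-SVP in the gas phase. Then comes the free energy, where the calculation finds a 7.4 kcal/mol barrier in free energy (harmonic, 1 atm) above the separated molecules at ωB97M-V/def2-TZVP//B3LYP-D3(BJ)/def2-SVP in the gas phase. How the soft vibrations are handled is a further choice, and the alternative treatment yields a 7.8 kcal/mol barrier in free energy (low modes after Grimme, 1 atm) above the separated molecules at ωB97M-V/def2-TZVP//B3LYP-D3(BJ)/def2-SVP in the gas phase. The standard state is one choice again, and with the other one the same treatment leads to a 5.9 kcal/mol barrier in free energy (low modes after Grimme, 1 M) above the separated molecules at ωB97M-V/def2-TZVP//B3LYP-D3(BJ)/def2-SVP in the gas phase.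

From where is the climb counted? Is there a second place from which to start? With the other starting point the step shows a 1.9 kcal/mol barrier in electronic energy above the complex of the two partners at ωB97M-V/def2-TZVP//B3LYP-D3(BJ)/def2-SVP in the gas phase. In free energy the same starting point goes with a 3.0 kcal/mol barrier in free energy (low modes after Grimme, 1 atm) above the complex of the two partners at ωB97M-V/def2-TZVP//B3LYP-D3(BJ)/def2-SVP in the gas phase.

How far apart do the two zeros lie at the level of the geometries? There, counted from the complex of the two partners the barrier in electronic energy at B3LYP-D3(BJ)/def2-SVP in the gas phase is 10.1 kcal/mol higher than counted from the separated molecules. One caution: in a basis of this size each partner borrows the other's basis functions once the two are close, which lowers the complex and the transition state by a few kcal/mol against the separated molecules (basis-set superposition).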